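A: We start at the reactant end of the path, with `CC[N+]([O-])(O)C(C)O` on the left of the reaction as drawn: `C[CH2:6][N+:1](O)([O-:8])[CH:5](C)[OH:10]>>C[CH3:6].C[C:5](=[O:10])[N:1](O)[OH:8]`.

B: What sits on N1 there?

A: Four groups: an ethyl group joined through C6, a hydroxyl group, the oxygen O8 with its formal negative charge, and C5. N1 carries the formal positive charge. C5 bears a methyl group, H5 and the hydroxyl oxygen O10, and O10 holds H10.

B: And on the right of the arrow?

A: Two molecules. `C[CH3:6]` carries the former H5 on C6. `C[C:5](=[O:10])[N:1](O)[OH:8]` has C5 doubly bonded to O10 and joined to N1, and N1 there holds two hydroxyl groups, one of them made of O8 and H10.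

B: Which bonds does that touch?

A: Two form: C6-H5 and O8-H10. Three break: N1-C6, C5-H5 and O10-H10. C5-O10 rises to a double bond. H5 passes from C5 to C6, and H10 passes from O10 to O8.

B: That leaves two things open. Where along the path does the transition state lie? And do these bonds change together or one after the other?

A: We need the terms for following them. The level is B3LYP-D3(BJ)/def2-SVP in the gas phase and the energies are given in electronic energy, unless something else is named; a barrier is counted from the minimum at the reactant end of the path. The charges are IAO charges and the bond orders are of Wiberg's kind, in the IAO basis.

B: Then take the start of the stretch. Where do the two hydrogens stand, and what of N1-C6?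

A: Read H5 against both of its partners, C5 and C6, and H10 against both of its partners, O10 and O8. At 1% of the stretch of the path in which the bonds change the electronic energy at B3LYP-D3(BJ)/def2-SVP in the gas phase is 31.7 kcal/mol above the minimum at the reactant end of the path, with C6-H5 at 2.33 Å (bond order 0.00), O8-H10 at 1.79 Å (0.10), N1-C6 at 1.93 Å (0.67), C5-H5 at 1.11 Å (0.91), O10-H10 at 0.99 Å (0.76).

B: Now the transition state. Where is it?

A: The transition state lies at 71% of the stretch of the path in which the bonds change. Keep your eye on the same five bonds, and on N1-C6 in particular, the bond that holds the ethyl group on nitrogen. At 71% of the stretch of the path in which the bonds change the electronic energy at B3LYP-D3(BJ)/def2-SVP in the gas phase is 80.4 kcal/mol above the minimum at the reactant end of the path, with C6-H5 at 1.81 Å (bond order 0.20), O8-H10 at 1.04 Å (0.67), N1-C6 at 2.32 Å (0.31), C5-H5 at 1.20 Å (0.70), O10-H10 at 1.59 Å (0.19). The point at 71% of that stretch is not the path's end: its energy stands 83.6 kcal/mol above the minimum at the product end of the path. The step has a reaction energy of -3.2 kcal/mol in electronic energy between the minima at the two ends of the path at B3LYP-D3(BJ)/def2-SVP in the gas phase.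

B: How high is the transition state?

A: In the calculation the path has a barrier of 80.4 kcal/mol in electronic energy above the minimum at the reactant end of the path at B3LYP-D3(BJ)/def2-SVP in the gas phase. Beside it stands a barrier of 89.3 kcal/mol in electronic energy above the minimum at the reactant end of the path at ωB97M-V/def2-TZVP//B3LYP-D3(BJ)/def2-SVP in the gas phase.

B: Judged by the bonds, where does that place the saddle point between the two ends?

A: Judged by how far the bond changes have come, the transition state is central.

B: On to the sequence. How many stages are there?

A: The path has a single stage. Inside it, look at each hydrogen with its two bonds. Along the path O8-H10 and O10-H10 change together, and along the path C5-H5 and C6-H5 change together.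

B: And the two hydrogens set against each other?

A: O10-H10 is half changed at 44% of the stretch of the path in which the bonds change, and C5-H5 is half changed at 82% of that stretch. Along the path C5-H5 lags behind O10-H10.

B: Where does the nitrogen-carbon bond of the ethyl group come in?

A: N1-C6 is half changed at 57% of the stretch of the path in which the bonds change. Along the path N1-C6 changes before C5-H5.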